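`C[Se@@:3](=[O:5])[CH2:2]/[CH:8]=[CH:1]/C1CCC1`

Which groups sit on the reacting atoms? Selenium, Se3, carries a methyl group, the oxygen O5 by a double bond, and the methylene carbon C2. Next along the chain stands the alkene carbon C8, which bears one hydrogen, and the other alkene carbon, C1, bears one hydrogen and a cyclobutyl group, a saturated ring of four carbons. The alkene is drawn trans, with C2 and the cyclobutyl group on opposite sides, and Se3 is drawn as a stereocentre. The step as drawn is `C[Se@@:3](=[O:5])[CH2:2]/[CH:8]=[CH:1]/C1CCC1>>C[Se:3][O:5][C@@H:1](C1CCC1)[CH:8]=[CH2:2]`.

As drawn, from left to right, this step is a [2,3]-sigmatropic rearrangement of an allylic sulfoxide or selenoxide (the Mislow-Evans type).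

Which sigma bonds change? One bond breaks and one forms. C2-Se3 breaks, which detaches selenium from the methylene end of the three-carbon chain. C1-O5 forms at the other end of that chain, on the carbon that bears the cyclobutyl group.

What becomes of the multiple bonds? Se3-O5 drops to a single bond. C1-C8 drops to a single bond, and C8-C2 rises to a double bond. The alkene thus stands one position along the chain.

Which atoms take part in the ring at the saddle point? C1, C8, C2, Se3 and O5 make up a ring of five atoms there.

What is new in the product, `[CH2:2]=[CH:8][C@@H:1]([O:5][Se:3]C)C1CCC1`? Oxygen O5 now bridges selenium and C1, and selenium bears the methyl group and O5 by single bonds. C1 is the drawn stereocentre, bearing O5, hydrogen, the cyclobutyl group and C8. C8 and C2 form a terminal vinyl group.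

Barriers from the reactant at its lowest located minimum, in electronic energy, in the gas phase, on geometries optimised at B3LYP-D3(BJ)/def2-SVP.

At B3LYP-D3(BJ)/def2-SVP this step's barrier is 7.7 kcal/mol, at ωB97M-V/def2-TZVP 15.1 kcal/mol: a move by +7.4 kcal/mol. Its class, 63 steps computed alike, has a median of +12.1 kcal/mol for that change, with eight of ten from +7.2 kcal/mol to +13.2 kcal/mol: this step lies inside that span. Add the class's median to a barrier at B3LYP-D3(BJ)/def2-SVP: in eight of ten or more of these steps the sum lay within 4.9 kcal/mol of the barrier at ωB97M-V/def2-TZVP; on a next step of the class allow for as much. For this step the sum is 19.8 kcal/mol and the barrier at ωB97M-V/def2-TZVP 15.1 kcal/mol: 4.7 kcal/mol apart, within the allowance; with nothing added the two barriers lie 7.4 kcal/mol apart; this step is one of the 63 steps counted.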